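On the left of `C[C:7](=[O:8])/[CH:1]=[CH:3]/Cl.CCO[CH:6]=[CH2:4]>>CCO[C@@H:6]1[O:8][C:7](C)=[CH:1][C@@H:3](Cl)[CH2:4]1` a chlorine atom sits on C3, and a methyl group and the carbonyl oxygen O8 sit on C7. C1 links C3 to C7. In the other partner the ethoxy group sits on C6, and C4 is a bare methylene end. The bonds C3-C4 and O8-C6 form. C7-O8 drops to a single bond, C3-C1 drops to a single bond, C4-C6 drops to a single bond and C1-C7 rises to a double bond. The drawn product is a ring of six atoms.

The step drawn here, read from left to right, is a hetero-Diels-Alder reaction of a heterodiene with an alkene.

How high should the climb be, and how far down should the product lie? The forecaster pictured a concerted, polarized passage in which an electron-poor ketone partner would meet an electron-rich ether partner. It reasoned that this pairing would fix the height of the barrier. The forecaster reasoned that trading two pi bonds for two sigma bonds should release energy. It expected the lost conjugation and the eclipsing in the substituted ring to take some of that back. It expected the acetal-like carbon C6 to add some stabilization.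

So how high is the barrier? For the energies that come, unless something else is named, barriers are counted from the separated molecules and given in electronic energy, in the gas phase, at ωB97M-V/def2-TZVP//B3LYP-D3(BJ)/def2-SVP. The calculation finds a 19.2 kcal/mol barrier in electronic energy above the separated molecules at ωB97M-V/def2-TZVP//B3LYP-D3(BJ)/def2-SVP in the gas phase. The blind forecast of 21.0 kcal/mol for the barrier in electronic energy above the separated molecules at ωB97M-V/def2-TZVP//B3LYP-D3(BJ)/def2-SVP in the gas phase proved 1.8 kcal/mol too high, which counts as a hit.

From where else can the climb be counted? The two partners also form a complex, the minimum at the reactant end of the path. From that minimum the climb comes out as a 22.5 kcal/mol barrier in electronic energy above the complex of the two partners at ωB97M-V/def2-TZVP//B3LYP-D3(BJ)/def2-SVP in the gas phase.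

The same question can be put at the level of the geometries. Counted from the complex of the two partners the barrier in electronic energy at B3LYP-D3(BJ)/def2-SVP in the gas phase is 5.9 kcal/mol higher than counted from the separated molecules. One caution: in a basis of this size each partner borrows the other's basis functions once the two are close, which lowers the complex and the transition state by a few kcal/mol against the separated molecules (basis-set superposition).

What does the method do to the number? The geometries stay, and the energy is taken anew. On the geometries optimised at B3LYP-D3(BJ)/def2-SVP, the saddle point's and those of the minima on both sides, the barrier in electronic energy above the separated molecules in the gas phase comes to 12.1 kcal/mol at B3LYP-D3(BJ)/def2-SVP, 19.3 kcal/mol at M06-2X/def2-TZVP, 18.2 kcal/mol at ωB97X-D/6-311+G(d,p), 16.7 kcal/mol at ωB97X-D/def2-SVP and 19.2 kcal/mol at ωB97M-V/def2-TZVP. Each shift starts from the geometry's own level. Going from B3LYP-D3(BJ)/def2-SVP to M06-2X/def2-TZVP//B3LYP-D3(BJ)/def2-SVP, in electronic energy in the gas phase, raises the barrier, counted from the separated molecules, by 7.2 kcal/mol. In the same way, going from B3LYP-D3(BJ)/def2-SVP to ωB97X-D/6-311+G(d,p)//B3LYP-D3(BJ)/def2-SVP, in electronic energy in the gas phase, raises the barrier, counted from the separated molecules, by 6.1 kcal/mol. Likewise, going from B3LYP-D3(BJ)/def2-SVP to ωB97X-D/def2-SVP//B3LYP-D3(BJ)/def2-SVP, in electronic energy in the gas phase, raises the barrier, counted from the separated molecules, by 4.6 kcal/mol.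

What does a surrounding medium do? The barrier, counted from the separated molecules, rises by 1.5 kcal/mol on the way from the gas phase into a conductor-like polarizable continuum model of acetonitrile, at B3LYP-D3(BJ)/def2-SVP, in electronic energy. With the second model of that solvent, the barrier, counted from the separated molecules, moves by 0.9 kcal/mol on the way from the gas phase into the SMD (solvation model based on density) continuum model of acetonitrile, at B3LYP-D3(BJ)/def2-SVP, in electronic energy: the two values count as about the same. Then comes the other solvent: the barrier, counted from the separated molecules, moves by 0.8 kcal/mol on the way from the gas phase into a conductor-like polarizable continuum model of toluene, at B3LYP-D3(BJ)/def2-SVP, in electronic energy: the two values count as about the same. With its second model, the barrier, counted from the separated molecules, moves by 0.6 kcal/mol on the way from the gas phase into the SMD (solvation model based on density) continuum model of toluene, at B3LYP-D3(BJ)/def2-SVP, in electronic energy: the two values count as about the same.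

Where does the step lead?

The path shows a reaction energy that comes to -31.1 kcal/mol in electronic energy between the minima at the two ends of the path at ωB97M-V/def2-TZVP//B3LYP-D3(BJ)/def2-SVP in the gas phase. The step has a reaction energy that comes to -28.1 kcal/mol in electronic energy between the minima at the two ends of the path at B3LYP-D3(BJ)/def2-SVP in the gas phase. The two sides show a reaction energy that comes to -34.4 kcal/mol in electronic energy between the separate, relaxed molecules of the two sides at ωB97M-V/def2-TZVP//B3LYP-D3(BJ)/def2-SVP in the gas phase. The blind forecast of -23.0 kcal/mol for the reaction energy in electronic energy between the separate, relaxed molecules of the two sides at ωB97M-V/def2-TZVP//B3LYP-D3(BJ)/def2-SVP in the gas phase proved 11.4 kcal/mol too high.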